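Student: Which bonds have to break, and which change their order, in `C[C:6]1=[CH:1][CH:8]=[CH:7][CH2:9][S:4](=O)(=O)[CH2:3]1>>C[C:6](/[CH:1]=[CH:8]\[CH:7]=[CH2:9])=[CH2:3].O=[S:4]=O`?

Tutor: Two bonds have to break, C9-S4 and C3-S4, and the drawing shows no bond forming between atoms that were apart. As drawn, from left to right, this step is a cheletropic loss of sulfur dioxide from a 2,7-dihydrothiepine 1,1-dioxide to a hexa-1,3,5-triene whose middle double bond is cis along the chain. The reactant is a seven-membered ring of six carbons and one sulfur, running S4, C3, C6, C1, C8, C7, C9 and back to S4. S4 carries two doubly bonded oxygens and links the two ring methylene groups, C3 and C9. C6 carries a methyl group and is double-bonded to C1, while C7 and C8 form the second ring double bond; C1, C7 and C8 each bear one hydrogen. Loss of both bonds at S4 opens the ring and frees sulfur dioxide, where S4 bears its two oxygens and no carbon. In the open chain, C6-C3, C8-C1 and C9-C7 each rise to a double bond, and C1-C6 and C7-C8 each drop to a single bond. C3 and C9 are now the methylene ends of the triene. One level throughout, B3LYP-D3(BJ)/def2-SVP, gas phase, geometries and harmonic frequencies included; in this class one molecule passes through the saddle point; each barrier is taken from the reactant at its lowest located minimum. No vibration is ever at rest; what all of them keep at absolute zero is the zero-point energy, and its change enters the barrier. This step's barrier is 20.0 kcal/mol in electronic energy and 17.5 kcal/mol with zero-point energy: a correction of -2.5 kcal/mol. 109 steps of the class are counted: their median correction is -2.7 kcal/mol, and four of five run from -3.0 kcal/mol to -2.5 kcal/mol; this step's correction lies at the upper end of that range. With only the electronic barrier of a further step in hand: take off 2.7 kcal/mol, keep 0.3 kcal/mol as margin; at least four of five counted steps lay inside. Applied here the rule yields 17.3 kcal/mol, the calculation 17.5 kcal/mol; that leaves 0.2 kcal/mol, which is inside the margin. B3LYP-D3(BJ)/def2-SVP puts this step's electronic barrier too low: on the same geometries ωB97M-V/def2-TZVP gives 37.4 kcal/mol.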